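What does it take to join the two molecules of this step in a new ring? The step as drawn is `O=S(=O)(c1ccccc1)[N:5]=[N+:7]=[N-:6].C[C:9]([N+](=O)[O-])=[CH2:1]>>C[C@:9]1([N+](=O)[O-])[N:6]=[N:7][N:5](S(=O)(=O)c2ccccc2)[CH2:1]1`. As drawn, from left to right, this step is a 1,3-dipolar cycloaddition of an azide to an alkene. Partner A is `[N-:6]=[N+:7]=[N:5]S(=O)(=O)c1ccccc1`, which bears N5, N6 and N7, and partner B is `[CH2:1]=[C:9](C)[N+](=O)[O-]`, which bears C1 and C9.

Reading the drawing, two bonds form, N5-C1 and N6-C9, and the new ring holds five atoms: C1, C9, N6, N7 and N5. In the same step N5-N7 drops to a single bond, and C1-C9 drops to a single bond. N6-N7 is drawn double on both sides. The substituents are spread unevenly over the reacting atoms. C9 carries a methyl group and a nitro group, C1 is a methylene end, and N5 carries the sulfonyl group with its phenyl ring. N6 and N7 carry nothing beyond the other nitrogens. Two new bonds between such different ends raise plain questions. How long is each at the saddle point? How far has each come, and what has happened meanwhile to the bonds already present? Where between the two ends of the path does the saddle point lie?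

In the optimised transition state the reacting atoms form a ring of five atoms, with 2.04 Å for N5-C1 and 2.22 Å for N6-C9 at the transition state. The closed ring has N5-C1 measuring 1.47 Å at the product end of the path and N6-C9 measuring 1.49 Å.

Lengths alone leave the progress of each bond open, and here bond orders are Wiberg bond orders in the IAO basis, at B3LYP-D3(BJ)/def2-SVP. The saddle point has N5-C1 with a bond order of 0.39 at the transition state and N6-C9 with a bond order of 0.30. N5-C1 has made 41% of its change in bond order, and N6-C9 has made 31% of its change in bond order. On average the two forming bonds stand at 36% of their change in bond order. The bonds already present stand at N5-N7 with a bond order of 1.39, C1-C9 with a bond order of 1.47 and N6-N7 with a bond order of 2.16. The same structure carries a synchronicity of 0.87 at the transition state. Along the path, the saddle point is early, and the path runs in one stage.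

How high, then, is the climb? Unless something else is named, an energy here is an electronic energy at ωB97M-V/def2-TZVP on geometries from B3LYP-D3(BJ)/def2-SVP in the gas phase, and a barrier is counted from the complex of the two partners. The calculation places the saddle point at a 23.2 kcal/mol barrier in electronic energy above the complex of the two partners at ωB97M-V/def2-TZVP//B3LYP-D3(BJ)/def2-SVP in the gas phase.

What does it cost to distort each partner, and what does their interaction return? On this question, the 23.3 kcal/mol of electronic energy to distort partner A, the 8.3 kcal/mol of electronic energy to distort partner B and the electronic interaction energy of -20.9 kcal/mol between them add up to the barrier of 10.7 kcal/mol in electronic energy above the separated molecules at B3LYP-D3(BJ)/def2-SVP in the gas phase. Which pair of frontier orbitals lies closer? Here the gap from the HOMO of partner A to the LUMO of partner B at B3LYP-D3(BJ)/def2-SVP, 5.3 eV, is smaller than the gap from the HOMO of partner B to the LUMO of partner A at B3LYP-D3(BJ)/def2-SVP, 5.8 eV.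

Where does the step end? The path closes with a reaction energy in electronic energy between the minima at the two ends of the path at ωB97M-V/def2-TZVP//B3LYP-D3(BJ)/def2-SVP in the gas phase that comes to -22.3 kcal/mol.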